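A: The forecaster saw the drawn structures and the bonds that change, and it knew the level, the medium and what was asked. It saw no number of the calculation: no barrier, no distance, no charge.

B: Then start where it started. What is drawn?

A: The step as drawn is `C/[N:3]=[C:9](\C)[O:1][C:7](=O)C1CCC1>>C[N:3]([C:9](C)=[O:1])[C:7](=O)C1CCC1`.

B: Read that for me, atom by atom.

A: In the reactant, C7 is a carbonyl carbon that carries a cyclobutyl group and is joined to O1. O1 sits on C9, and C9 carries a methyl group and a double bond to N3. N3 carries the other methyl group. N3-C7 forms and O1-C7 breaks. C9-O1 rises to a double bond and C9-N3 drops to a single bond. The product has both carbonyl groups on N3. The cyclobutyl group and the two methyl groups stay on their atoms. One molecule goes in and one molecule comes out.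

B: Does the step have a name?

A: As drawn, from left to right, this step is a Mumm rearrangement.

B: What did the forecaster make of those structures?

A: The forecaster pictured N3 swinging in on C7 with its lone pair as O1-C7 let go. It reasoned that all of this would happen in one concerted motion through a cycle of N3, C9, O1 and C7.

B: And what of the height of the barrier?

A: The forecaster argued that trading the C9-N3 double bond for a stronger C9-O1 carbonyl should make the step appreciably exothermic. It also reasoned that N3 would have to approach C7 at an awkward angle. The forecaster thought that this angle and the squeezed angles at C9 and O1 would keep the barrier up despite the favourable energy balance.

B: And the shape of the saddle point?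

A: The forecaster expected a central transition state. It expected N3-C7 to be still fairly long there. It expected O1-C7 to be stretched beyond its resting length and yet to stay shorter than N3-C7.

B: Let us leave the forecast there and go through the calculation item by item. What is the height of the climb?

A: Unless something else is named, an energy here is an electronic energy at ωB97M-V/def2-TZVP on geometries from B3LYP-D3(BJ)/def2-SVP in the gas phase, and a barrier is counted from the reactant at its lowest located minimum. The calculation finds a barrier in electronic energy above the reactant at its lowest located minimum at ωB97M-V/def2-TZVP//B3LYP-D3(BJ)/def2-SVP in the gas phase that comes to 19.1 kcal/mol. The blind forecast of 28.0 kcal/mol for the barrier in electronic energy above the reactant at its lowest located minimum at ωB97M-V/def2-TZVP//B3LYP-D3(BJ)/def2-SVP in the gas phase came out 8.9 kcal/mol too high.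

B: And how do the two ends of the step compare?

A: Reactant and product are separated by a -16.5 kcal/mol reaction energy in electronic energy between the separate, relaxed molecules of the two sides at ωB97M-V/def2-TZVP//B3LYP-D3(BJ)/def2-SVP in the gas phase.

B: Is the stationary point a true saddle, and what motion carries the molecule across it?

A: The optimised structure has a single imaginary frequency of 351i cm-1. N3-C7 makes up 42% of the stretching of the two forming and breaking bonds in the imaginary mode, and O1-C7 makes up 58% of the stretching of the two forming and breaking bonds in the imaginary mode.

B: Take the bond that forms.

A: The product end gives the reference, with an N3-C7 distance of 1.43 Å at the product end of the path, and the saddle point has an N3-C7 distance of 1.89 Å at the transition state. The forecast of 1.95 Å for N3-C7 came out 0.06 Å too long, which counts as a hit.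

B: Now the bond that breaks.

A: The reactant supplies an O1-C7 distance of 1.39 Å at the reactant end of the path, and the saddle point has an O1-C7 distance of 1.75 Å at the transition state. The forecast of 1.80 Å for O1-C7 came out 0.05 Å too long, which counts as a hit.

B: How far have the bonds come at that point?

A: Charges are IAO charges and bond orders are Wiberg bond orders in the IAO basis, at B3LYP-D3(BJ)/def2-SVP. The saddle point has N3-C7 with a bond order of 0.43 at the transition state and O1-C7 with a bond order of 0.49. Around C9 stand C9-O1 with a bond order of 1.28 and C9-N3 with a bond order of 1.56. N3-C7 has covered 40% of the way to its product bond order, and O1-C7 has covered 50% of the way to its product bond order.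

B: What do the atoms of the cycle carry along the way?

A: The oxygen shows a charge of -0.33 e on O1 at the reactant end of the path against a charge of -0.44 e on O1 at the transition state. The nitrogen shows a charge of -0.32 e on N3 at the reactant end of the path against a charge of -0.27 e on N3 at the transition state. The carbonyl carbon shows a charge of 0.53 e on C7 at the reactant end of the path against a charge of 0.49 e on C7 at the transition state.

B: Where on the path does all this leave the saddle point?

A: On average the two forming and breaking bonds stand at 45% of their change in bond order, with a synchronicity of 0.89 at the transition state. The blind forecast that the transition state would be central holds: the saddle point is central.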